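`O=c1o[cH:5][cH:6][cH:1][c:3]1F.c1csc([C:7]#[CH:9])c1`

Which bonds have to be made, and which broken, between C3, C5, C7 and C9? Read them off the reaction as drawn: `O=c1o[cH:5][cH:6][cH:1][c:3]1F.c1csc([C:7]#[CH:9])c1>>O=C1O[C@H:5]2[CH:6]=[CH:1][C@:3]1(F)[C:7](c1cccs1)=[CH:9]2`. As drawn, from left to right, this step is a Diels-Alder reaction of a 2-pyrone with an alkyne.

Two bonds form, C3-C7 and C5-C9, and you find no bond that breaks. What are the partners? The six-membered ring of the pyrone holds a ring oxygen and a carbonyl carbon, and C5, C6, C1 and C3 make up the rest. C5 carries a hydrogen and is bonded to the ring oxygen. C3 carries the fluorine and is bonded to the carbonyl carbon. C6 and C1 each carry one hydrogen. The alkyne is an ethynylthiophene: C9 is its terminal carbon, with one hydrogen, and C7 carries the thiophene ring through the carbon next to sulfur. What happens to the bonds in between? C6-C5 and C3-C1 are drawn double in the pyrone, and each drops to a single bond. C1-C6 rises to a double bond. C7-C9 is a triple bond in the alkyne and a double bond in the product. Now look at the product: C3, C1, C6, C5, C9 and C7 make a new six-membered carbon ring, and the ring oxygen and the carbonyl carbon form a bridge from C5 to C3.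

All barriers rest on electronic energies from B3LYP-D3(BJ)/def2-SVP; the zero of every barrier is the separated molecules; no structure was relaxed in a solvent model: each such model acts on the gas-phase geometries as they are. This step's barrier stands at 13.7 kcal/mol in the gas phase and at 14.3 kcal/mol in a conductor-like polarizable continuum model of toluene; that makes a shift of +0.6 kcal/mol. Across the 389 steps counted in this class, this change of medium moves the barrier by +0.7 kcal/mol in the median; +0.3 kcal/mol to +1.2 kcal/mol covers eight of ten steps; this step belongs to those counted and lies within that span. With a further step of the class in view, to get the barrier in the conductor-like model of toluene, add 0.7 kcal/mol to the one in the gas phase; the margin that goes with the estimate is 0.5 kcal/mol (so far does the span reach from its median); the margin takes up the spread of the shift: how near a continuum model comes to a real solvent is another matter; more than half of the median shift is margin here (0.5 kcal/mol of 0.7 kcal/mol): the direction carries to a further step, the size much less so. For the step at hand, 13.7 kcal/mol plus 0.7 kcal/mol gives 14.4 kcal/mol, and the calculation in the conductor-like model of toluene has 14.3 kcal/mol, and that leaves 0.1 kcal/mol, inside the margin; had nothing been added, 0.6 kcal/mol would lie between the two. With the geometries unchanged, a better level, ωB97M-V/def2-TZVP, gives this step a gas-phase barrier of 21.3 kcal/mol.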